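Start with the bonds in `COC(=O)c1ccc([C@@H:8]2[CH2:3][CH:7]=[N:5]2)cc1>>COC(=O)c1ccc(/[CH:8]=[N:5]\[CH:7]=[CH2:3])cc1`. C3-C8 breaks. C3-C7 rises to a double bond, N5-C8 rises to a double bond, and C7-N5 drops to a single bond. Count them and you have one bond broken, none made between atoms that were apart, and three that change their order.

The step drawn here, read from left to right, is a four-electron ring opening of a 1-azetine.

Now look at what sits on those atoms. The reactant holds a four-membered ring with one nitrogen in it. C8 carries a hydrogen and the benzene ring, and the ester group stands para to C8 on that benzene ring. C8 is a stereocentre in the reactant, and in the product it is a doubly bonded carbon with one hydrogen. C3 is a methylene, C7 carries one hydrogen, and N5 carries none. In the product the ring is gone, and the chain runs from C8 through N5 and C7 to C3, with the benzene ring still on C8.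

What do you want to ask here? How far has C3-C8 stretched at the saddle point? Do the other three bonds move along with it, or do they wait? What happens to the charge on the two carbons that part company? Where does the transition state lie between the two ends, and how high is it?

Take the breaking bond. The optimised structures take it from a C3-C8 distance of 1.57 Å at the reactant end of the path to a C3-C8 distance of 2.16 Å at the transition state. For how far each bond has come, note that the charges are IAO charges and the bond orders are of Wiberg's kind, in the IAO basis, at B3LYP-D3(BJ)/def2-SVP. C3-C8 has made 47% of its change in bond order at the transition state. The breaking bond stands at a bond order of 0.53 for C3-C8. And the other three? They show a bond order of 1.32 for C3-C7, a bond order of 1.30 for N5-C8 and a bond order of 1.62 for C7-N5.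

Now the charges. The methylene end of the breaking bond carries -0.29 e on C3 at the reactant end of the path and -0.34 e on C3 at the transition state. The carbon with the benzene ring carries 0.01 e on C8 at the reactant end of the path and 0.05 e on C8 at the transition state.

Where does all this put the saddle point? The transition state is central. Does the path pause anywhere on the way? The path runs in one stage.

Now for the energy. Note that the level is ωB97M-V/def2-TZVP//B3LYP-D3(BJ)/def2-SVP in the gas phase and the energies are given in electronic energy, unless something else is named; a barrier is counted from the minimum at the reactant end of the path. The calculation puts the step at a barrier of 38.8 kcal/mol in electronic energy above the minimum at the reactant end of the path at ωB97M-V/def2-TZVP//B3LYP-D3(BJ)/def2-SVP in the gas phase. And where does the step end? It ends with a -1.1 kcal/mol reaction energy in electronic energy between the minima at the two ends of the path at ωB97M-V/def2-TZVP//B3LYP-D3(BJ)/def2-SVP in the gas phase.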